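Let us read the groups off the board first, in `CO[C:4]([N-:2][N+:8]#[C:6]C)=[O:3]>>CO[c:4]1[n:2][n:8][c:6](C)[o:3]1`: a methyl group sits on C6, and a methoxy group sits on C4. As drawn, from left to right, this step is a ring closure of an N-acyl nitrile imine to a 1,3,4-oxadiazole. C6 is triple-bonded to N8, which carries the formal positive charge, and N2 next to it carries the formal negative charge. N2 is joined to C4, and C4 also holds the carbonyl oxygen O3. O3 and C6 are therefore separated by a chain of C4, N2 and N8, and a link between them closes that chain.

What has to happen in the bonds? C6-O3 forms, and no bond is drawn as breaking. The product is drawn with a five-membered ring, and the formal charges on N2 and N8 are gone. Along the ring, the drawing also asks us to rework the other bonds: C4-O3 drops to a single bond, N2-C4 rises to a double bond, and C6-N8 goes from triple to double.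

A note on terms for what comes next: bond orders are Wiberg bond orders in the IAO basis and charges are IAO charges, at B3LYP-D3(BJ)/def2-SVP. So we have some questions for the saddle point. How close have C6 and O3 come there? How far has the new bond got? And what has happened meanwhile in the bonds around the ring?

The optimised structure has C6-O3 at 2.23 Å at the transition state, with a C6-O3 bond order of 0.23. C6-O3 stands at 19% of its change in bond order. The saddle point is early. Around the ring, the calculation finds an N2-C4 bond order of 1.20 at the transition state, a C4-O3 bond order of 1.56 and a C6-N8 bond order of 2.23. The new bond finishes with C6-O3 at 1.38 Å at the product end of the path.

What about the charges on the two atoms that meet? For the carbon, we set C6 with a charge of 0.10 e at the reactant end of the path beside C6 with a charge of 0.20 e at the transition state. For the oxygen, we set O3 with a charge of -0.50 e at the reactant end of the path beside O3 with a charge of -0.48 e at the transition state.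

Is there an intermediate along the way? In the calculation, the path runs in one stage.

Now, how high is the climb? Unless something else is named, an energy here is an electronic energy at ωB97M-V/def2-TZVP on geometries from B3LYP-D3(BJ)/def2-SVP in the gas phase, and a barrier is counted from the minimum at the reactant end of the path. The calculation puts the step at a 7.1 kcal/mol barrier in electronic energy above the minimum at the reactant end of the path at ωB97M-V/def2-TZVP//B3LYP-D3(BJ)/def2-SVP in the gas phase. We can also ask about a continuum medium: going from the gas phase to the SMD (solvation model based on density) continuum model of acetonitrile at B3LYP-D3(BJ)/def2-SVP, in electronic energy, raises the barrier, counted from the reactant at its lowest located minimum, by 1.7 kcal/mol.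

And where does the step end? It comes with a reaction energy in electronic energy between the minima at the two ends of the path at ωB97M-V/def2-TZVP//B3LYP-D3(BJ)/def2-SVP in the gas phase that comes to -32.6 kcal/mol.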